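`COC(=O)C[CH-:2][S@@+:7](C)[C:5](C)(C)[CH3:9]>>COC(=O)C[CH2:2][S:7]C.C[C:5](C)=[CH2:9]`

`C[S@+:7]([CH-:2]c1ccco1)[C:5](C)(C)[CH3:9]>>C[S:7][CH2:2]c1ccco1.C[C:5](C)=[CH2:9]`

As drawn, from left to right, either reaction is an alpha',beta elimination of a free sulfonium ylide over five centres, the ylide carbon taking the beta hydrogen, giving an alkene and a sulfide.

The single change between the two structures is the group on C2: a (methoxycarbonyl)methyl group in the (methoxycarbonyl)methyl member, a 2-furyl ring in the 2-furyl member. In each reactant, S7 carries a formal positive charge and three carbon substituents: a methyl group, the tert-butyl carbon C5, and C2, which bears a formal negative charge, one hydrogen and the varied group. In the (methoxycarbonyl)methyl member, a methylene links C2 to the ester group. In the 2-furyl member, C2 is bonded directly to a carbon of the five-membered furan ring, the ring carbon next to its oxygen. C9 is one of the three methyl carbons on C5, and H9 is one of the hydrogens on C9. In both reactions the H9-C2 bond forms, H9-C9 and C5-S7 break, and C9-C5 rises to a double bond. The group that varies thus sits directly on an atom that gains a bond. The products are isobutene, built from C5, C9 and the two remaining methyl groups, and a sulfide in which S7 keeps its methyl group and its bond to C2, which now bears two hydrogens and the varied group.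

The zero of both barriers is the reactant at its lowest located minimum; every barrier below is an electronic energy in the gas phase; both levels use one set of geometries, optimised at B3LYP-D3(BJ)/def2-SVP; no lower barrier is named where the two lie within 1.0 kcal/mol. At B3LYP-D3(BJ)/def2-SVP, the (methoxycarbonyl)methyl member has a barrier of 10.5 kcal/mol and the 2-furyl member one of 14.1 kcal/mol: the (methoxycarbonyl)methyl member has the lower barrier, by 3.6 kcal/mol. The (methoxycarbonyl)methyl member comes to a barrier of 20.8 kcal/mol at ωB97M-V/def2-TZVP, the 2-furyl member to one of 23.7 kcal/mol; the (methoxycarbonyl)methyl member's is the lower by 2.9 kcal/mol. The change from B3LYP-D3(BJ)/def2-SVP to ωB97M-V/def2-TZVP moves the (methoxycarbonyl)methyl member's barrier by +10.3 kcal/mol and the 2-furyl member's by +9.6 kcal/mol; the 2-furyl member's barrier less the (methoxycarbonyl)methyl member's makes a gap of +3.6 kcal/mol before the change and of +2.9 kcal/mol after, a move of 0.7 kcal/mol. Over 40 counted pairs, made of 33 reactions of this class, barriers move by 9.7 kcal/mol in the median, gaps by 0.8 kcal/mol, each taken without its sign; in eight of ten pairs the gap moves by 1.2 kcal/mol at most; where the gap is called at B3LYP-D3(BJ)/def2-SVP, in 24 pairs, the order holds at ωB97M-V/def2-TZVP in 21, turns in none and is too close to call in 3; the count takes in this pair too. Should a further pair of this class come up, the gap at B3LYP-D3(BJ)/def2-SVP stands for the gap at ωB97M-V/def2-TZVP, give or take 1.2 kcal/mol in eight cases of ten; a barrier by itself moves by 9.7 kcal/mol in the median, at least twice as far as a gap (0.8 kcal/mol); what is counted is what the change of level does to a pair's gap, not the error of either level. Here the gap moves by 0.7 kcal/mol, which is within the allowance of 1.2 kcal/mol; the pair's order holds: the (methoxycarbonyl)methyl member has the lower barrier at B3LYP-D3(BJ)/def2-SVP and at ωB97M-V/def2-TZVP.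

How often such an estimate holds was counted on some computed cases of the class; for further cases it may hold less often.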